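`C/[CH:4]=[C:8](/C)N.C[N:9](C)[CH3:6]`

Let us start with what stands on the board. C8 carries an amino group and a methyl group, and its double bond runs to C4, which carries a methyl group and one hydrogen. N9 carries three methyl groups, and one of those is C6. The reaction as drawn is `C/[CH:4]=[C:8](/C)N.C[N:9](C)[CH3:6]>>C[C@H:4]([C:8](C)(N)[CH3:6])[N:9](C)C`. Comparing the two sides, we see that C6-C8 forms and N9-C4 forms, C6-N9 breaks, and C8-C4 drops to a single bond. The reacting atoms make up a ring of four atoms at the transition state.

What would we say from these structures alone? One would expect the amino group on C8 to push electron density onto C4. The forecaster reasoned that sending the lone pair of N9 to that carbon would go against the natural polarity. It argued that C6 as a saturated carbon could move only by backside displacement (a mistaken premise, since such a carbon can also migrate frontside, with retention) and that this transfer would be costly. The forecaster judged the height of the barrier from this mismatch. The forecaster thought that the methyl migration would be the hard part. It reasoned that N9-C4 could close only once C6 had largely moved to C8. That order should leave C6-C8 changing before N9-C4 and should place the transition state late. The forecaster pictured a path in two stages through one saddle.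

Now we walk the path, and we fix our terms for it: energies are given in electronic energy at B3LYP-D3(BJ)/def2-SVP in the gas phase, unless something else is named, and a barrier is counted from the complex of the two partners. Bond orders are Wiberg bond orders in the IAO basis.

Look at N9-C4 here: at 25% of the stretch of the path in which the bonds change the electronic energy at B3LYP-D3(BJ)/def2-SVP in the gas phase is 60.0 kcal/mol above the complex of the two partners, with C6-C8 at 2.65 Å (bond order 0.02), N9-C4 at 1.82 Å (0.42), C6-N9 at 1.48 Å (0.97).

In what sequence do the bonds change? The blind forecast that C6-C8 would change before N9-C4 along the path does not hold: along the path N9-C4 changes before C6-C8. N9-C4 reaches half of its change at 28% of the stretch of the path in which the bonds change, and C6-C8 reaches half of its change at 65% of that stretch. We also ask about C6-N9 beside N9-C4: along the path C6-N9 lags behind N9-C4. The shape of the whole profile comes next: the blind forecast that the path would run in two stages does not hold: the path runs in one stage.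

Where does the transition state lie? The transition state lies at 58% of the stretch of the path in which the bonds change. The blind forecast that the transition state would be late does not hold: judged by how far the bond changes have come at the transition state, 58% on average (under 40% early, over 60% late), the transition state is central; the per cent of the stretch says where it lies on the way, which is another measure. At that saddle we compare the two forming bonds: at the transition state, C6-C8 is less advanced than N9-C4.

How high is that saddle? The calculation gives a barrier of 90.7 kcal/mol in electronic energy above the complex of the two partners at ωB97M-V/def2-TZVP//B3LYP-D3(BJ)/def2-SVP in the gas phase. On the path itself we read a barrier of 87.7 kcal/mol in electronic energy above the complex of the two partners at B3LYP-D3(BJ)/def2-SVP in the gas phase. The blind forecast of 60.0 kcal/mol for the barrier in electronic energy above the complex of the two partners at B3LYP-D3(BJ)/def2-SVP in the gas phase was 27.7 kcal/mol too low.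

We turn now to C6-N9 and C6-C8: at 74% of the stretch of the path in which the bonds change the electronic energy at B3LYP-D3(BJ)/def2-SVP in the gas phase is 79.9 kcal/mol above the complex of the two partners, with C6-C8 at 2.33 Å (bond order 0.64), N9-C4 at 1.47 Å (0.95), C6-N9 at 2.12 Å (0.24). At 74% of that stretch the path is not yet at its end: the energy there lies 90.5 kcal/mol above the minimum at the product end of the path. We end with a -10.6 kcal/mol reaction energy in electronic energy between the minima at the two ends of the path at B3LYP-D3(BJ)/def2-SVP in the gas phase.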